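Reading `COC(=O)[C:10]1=[C:2](c2cccc(F)c2)[O:1][C:9](=[O:4])[C:3]1=[O:7]>>COC(=O)[C:10]([C:2](c1cccc(F)c1)=[O:1])=[C:3]=[O:7].[C-:9]#[O+:4]` from the left, the ring is five-membered: O1, C2, C10, C3, C9. C10 carries the methyl ester group. C2 carries the fluorophenyl ring and is bound to O1, and C2 and C10 share the ring double bond. C9 is a carbonyl carbon holding O4 and is bound to O1 and C3. C3 is a carbonyl carbon too, holding O7.

As drawn, from left to right, this step is a loss of carbon monoxide from a furan-2,3-dione to an alpha-oxoketene.

On the right, O1-C9 and C9-C3 are gone, and C9 leaves with O4 as carbon monoxide. O1-C2 rises to a double bond, C10-C2 drops to a single bond, C3-C10 rises to a double bond and C9-O4 rises to a triple bond. C3 ends as the central carbon of a ketene, and C2 ends as an aryl ketone carbon.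

The forecaster reasoned that the ester on C10 would stabilise the developing ketene. It reasoned that the aryl group on C2 would stabilise the emerging ketone, and that this should hold the barrier down. The forecaster judged the ring's adjacent carbonyls and lactone to be destabilising, but it reasoned that the product ketene would be a high-energy group too. It concluded that the electronic energy should be uphill.

What follows is electronic energy at ωB97M-V/def2-TZVP on geometries from B3LYP-D3(BJ)/def2-SVP in the gas phase wherever nothing else is named, with each barrier counted from the reactant at its lowest located minimum. For this saddle point the calculation gives a 27.5 kcal/mol barrier in electronic energy above the reactant at its lowest located minimum at ωB97M-V/def2-TZVP//B3LYP-D3(BJ)/def2-SVP in the gas phase. The blind forecast of 32.0 kcal/mol for the barrier in electronic energy above the reactant at its lowest located minimum at ωB97M-V/def2-TZVP//B3LYP-D3(BJ)/def2-SVP in the gas phase was 4.5 kcal/mol too high.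

Now the kinds of energy. Zero-point energy is the vibrational energy a molecule keeps even in its lowest vibrational state. With that term included, the climb comes to a 24.5 kcal/mol barrier in electronic energy with zero-point energy above the reactant at its lowest located minimum at ωB97M-V/def2-TZVP//B3LYP-D3(BJ)/def2-SVP in the gas phase. Going from electronic energy to electronic energy with zero-point energy at B3LYP-D3(BJ)/def2-SVP in the gas phase lowers the barrier, counted from the reactant at its lowest located minimum, by 3.0 kcal/mol. Enthalpy comes next, with a 25.2 kcal/mol barrier in enthalpy above the reactant at its lowest located minimum at ωB97M-V/def2-TZVP//B3LYP-D3(BJ)/def2-SVP in the gas phase. Free energy brings a 23.5 kcal/mol barrier in free energy (harmonic, 1 atm) above the reactant at its lowest located minimum at ωB97M-V/def2-TZVP//B3LYP-D3(BJ)/def2-SVP in the gas phase. Going from electronic energy to free energy (harmonic, 1 atm) at B3LYP-D3(BJ)/def2-SVP in the gas phase lowers the barrier, counted from the reactant at its lowest located minimum, by 4.0 kcal/mol. Treating the low modes separately gives a 23.8 kcal/mol barrier in free energy (low modes after Grimme, 1 atm) above the reactant at its lowest located minimum at ωB97M-V/def2-TZVP//B3LYP-D3(BJ)/def2-SVP in the gas phase. Changing the standard state gives a 23.5 kcal/mol barrier in free energy (harmonic, 1 M) above the reactant at its lowest located minimum at ωB97M-V/def2-TZVP//B3LYP-D3(BJ)/def2-SVP in the gas phase. The same change with the low-mode treatment gives a 23.8 kcal/mol barrier in free energy (low modes after Grimme, 1 M) above the reactant at its lowest located minimum at ωB97M-V/def2-TZVP//B3LYP-D3(BJ)/def2-SVP in the gas phase.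

Next, the levels of theory on fixed geometries. The barrier in electronic energy above the reactant at its lowest located minimum in the gas phase, always with the saddle point and the minima on both sides as optimised at B3LYP-D3(BJ)/def2-SVP, comes to 30.7 kcal/mol at B3LYP-D3(BJ)/def2-SVP, 26.0 kcal/mol at B3LYP-D3(BJ)/def2-TZVP, 28.5 kcal/mol at M06-2X/def2-TZVP, 33.3 kcal/mol at PBE0-D3(BJ)/def2-TZVP and 27.5 kcal/mol at ωB97M-V/def2-TZVP. Taking the geometry's own level as the reference, in electronic energy in the gas phase, the change from B3LYP-D3(BJ)/def2-SVP to B3LYP-D3(BJ)/def2-TZVP//B3LYP-D3(BJ)/def2-SVP lowers the barrier, counted from the reactant at its lowest located minimum, by 4.7 kcal/mol. Then in electronic energy in the gas phase, the change from B3LYP-D3(BJ)/def2-SVP to M06-2X/def2-TZVP//B3LYP-D3(BJ)/def2-SVP lowers the barrier, counted from the reactant at its lowest located minimum, by 2.2 kcal/mol. Last of the three, in electronic energy in the gas phase, the change from B3LYP-D3(BJ)/def2-SVP to PBE0-D3(BJ)/def2-TZVP//B3LYP-D3(BJ)/def2-SVP raises the barrier, counted from the reactant at its lowest located minimum, by 2.6 kcal/mol.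

Where the step leads. The path closes with a reaction energy in electronic energy between the minima at the two ends of the path at ωB97M-V/def2-TZVP//B3LYP-D3(BJ)/def2-SVP in the gas phase that comes to 9.1 kcal/mol. The geometry's own level has a reaction energy in electronic energy between the minima at the two ends of the path at B3LYP-D3(BJ)/def2-SVP in the gas phase that comes to 18.3 kcal/mol. The step also has a reaction energy in electronic energy between the separate, relaxed molecules of the two sides at ωB97M-V/def2-TZVP//B3LYP-D3(BJ)/def2-SVP in the gas phase that comes to 11.4 kcal/mol. The blind forecast of 8.0 kcal/mol for the reaction energy in electronic energy between the separate, relaxed molecules of the two sides at ωB97M-V/def2-TZVP//B3LYP-D3(BJ)/def2-SVP in the gas phase was 3.4 kcal/mol too low.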